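The groups on the ring are the place to start, and the drawing has them all: `COC(=O)O[C:5]1=[C:7](C)[N:4](C)[C:3](=[O:8])[C:2]1=[O:9]>>COC(=O)O[C:5](/[C:7](C)=[N:4]/C)=[C:2]=[O:9].[C-:3]#[O+:8]`. As drawn, from left to right, this step is a loss of carbon monoxide from a pyrrole-2,3-dione to an imidoylketene.

The starting material is a five-membered ring of four carbons and one nitrogen. N4 carries a methyl group and is bonded to C7 and C3 in the ring. C3 is an amide carbonyl carbon with O8 on it, bonded to N4 on one side and to C2 on the other. C2 is a ketone carbon bearing O9, so the two carbonyl groups stand side by side. C5 is the ring atom on the other side of C2, and it carries the oxygen of a methyl carbonate group. C5 is double-bonded to C7, and C7 carries another methyl group, next to N4. No ring atom bears a hydrogen. None of the bonds in the carbonate group changes from left to right, and both methyl groups stay on their atoms.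

Two bonds of the ring break, N4-C3 and C3-C2. C3 is then out of the ring with O8 still on it, and the five-membered ring is open. C3-O8 rises to a triple bond, and these two atoms are now carbon monoxide, drawn with a negative charge on C3 and a positive charge on O8. One molecule has become two. The other four ring atoms now form an open chain, running N4, C7, C5, C2. N4-C7 rises to a double bond, the new imine, with its methyl groups on N4 and C7. C5-C7 drops to a single bond. C2-C5 rises to a double bond, the new ketene, with O9 on C2 and the carbonate oxygen on C5.

In this class one molecule passes through the saddle point; level, geometries and harmonic frequencies: B3LYP-D3(BJ)/def2-SVP; an ideal gas, 298.15 K, 1 atm; barriers count from the reactant at its lowest located minimum. A Gibbs free energy of activation adds to the electronic barrier the changes in zero-point energy, thermal enthalpy and, times minus the temperature, entropy. In electronic energy 51.3 kcal/mol, in free energy 45.5 kcal/mol: this reaction's correction comes to -5.8 kcal/mol. By itself the entropy term is -3.1 kcal/mol: on one molecule's way to the saddle point, translation and nearly all rotation stay as they were. Four in five of 176 counted reactions of the class show a correction from -5.5 kcal/mol to -4.2 kcal/mol, median -4.8 kcal/mol; here it lies under that range. Among these reactions a correction of -4.8 kcal/mol brought the electronic barrier to the one in free energy, within a margin of 0.7 kcal/mol, in at least four cases in five. Here: 46.5 kcal/mol with the median correction, 45.5 kcal/mol by the calculation: 1.0 kcal/mol apart, outside the margin.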